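Question: what does the step `FC(F)(F)[C:4]#[N+:1][O-:7].C[C:5](C)=[N:8]CC#N>>C[C:5]1(C)[O:7][N:1]=[C:4](C(F)(F)F)[N:8]1CC#N` do to its atoms and bonds, and how high is its barrier?

The ring of atoms in which the bonds change at the saddle point has five members: C4, N1, O7, C5 and N8. The step drawn here, read from left to right, is a 1,3-dipolar cycloaddition of a nitrile oxide to an imine. The nitrile oxide is `FC(F)(F)[C:4]#[N+:1][O-:7]`. It supplies three atoms of that ring as a chain, C4, N1 and O7: C4 and N1 are joined by a triple bond, N1 and O7 by a single bond, with a formal positive charge on N1 and a formal negative charge on O7. C4 carries the trifluoromethyl group as its one substituent, and O7 is bonded to N1 alone. The imine is `C[C:5](C)=[N:8]CC#N`. It supplies the other two atoms, C5 and N8, joined by a double bond. C5 carries two methyl groups and no hydrogen. N8 carries a methylene group, and that methylene carbon bears the cyano group, which lies outside the reacting atoms.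

Two bonds form: C4-N8, which joins the carbon end of the nitrile oxide to the imine nitrogen, and O7-C5, which joins the oxygen end to the imine carbon. C4-N1, triple as drawn in the nitrile oxide, is a double bond in the product. N8-C5 drops to a single bond. O7-N1 is drawn as a single bond on both sides of the arrow. The product is `C[C:5]1(C)[O:7][N:1]=[C:4](C(F)(F)F)[N:8]1CC#N`, with a new five-membered ring closed by C4-N8 and O7-C5 and free of formal charges. C4 now bears N1, N8 and the trifluoromethyl group; C5 bears O7, N8 and its two methyl groups; N8 has three single bonds, to C4, C5 and the methylene group with its cyano group.

Counted from the separated molecules; in this class two molecules meet at the saddle point; all at B3LYP-D3(BJ)/def2-SVP, geometries and harmonic frequencies too, as ideal gases at 298.15 K and 1 atm each. Added here are the changes in zero-point energy and thermal enthalpy and the entropy term, which is minus the temperature times the change in entropy. This reaction's barrier: 2.2 kcal/mol in electronic energy, 17.5 kcal/mol in free energy; the correction is +15.3 kcal/mol. Two molecules become one unit at the saddle point, so free motion turns into vibration: the entropy term alone comes to +14.9 kcal/mol. In the 57 reactions counted for this class the median correction is +13.4 kcal/mol, four in five from +11.7 kcal/mol to +14.5 kcal/mol; here it lies over that range. What to try on a further reaction of the class: add 13.4 kcal/mol, allow a margin of 1.7 kcal/mol; at least four cases in five stayed inside that. This reaction's own sum, 15.6 kcal/mol, misses the computed 17.5 kcal/mol by 1.9 kcal/mol: outside the margin.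

How often such an estimate holds was counted on some computed cases of the class; for further cases it may hold less often.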